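`Br[C:7]#[N+:3][O-:6].COC[C:5]#[N:1]`

The question: what does the group on C7 do to the step in which two molecules close a ring, here with the bromo member `Br[C:7]#[N+:3][O-:6].COC[C:5]#[N:1]>>COC[c:5]1[o:6][n:3][c:7](Br)[n:1]1` beside the cyano member `N#C[C:7]#[N+:3][O-:6].COC[C:5]#[N:1]>>COC[c:5]1[o:6][n:3][c:7](C#N)[n:1]1`?

Read the drawn structures first. In `[O-:6][N+:3]#[C:7]Br` and in `N#C[C:7]#[N+:3][O-:6]` a chain of three atoms runs from C7 through N3 to O6, with a positive formal charge on N3 and a negative one on O6. C7 bears a bromine atom in the bromo member and a cyano group, joined through its carbon, in the cyano member. The partner, `COC[C:5]#[N:1]`, is the same in both members: its C5 is triple-bonded to N1 and carries a methoxymethyl group. Two bonds form, C7-N1 and O6-C5. The varied group sits directly on an atom that gains a bond, and O6, at the other end of the chain, is two bonds away from C7. The products are the five-membered rings `COCc1nc(Br)no1` and `COCc1nc(C#N)no1`.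

Three things are open. How high is the barrier in each member? How long is each of the two new bonds at the transition state? And how evenly do they change?

For the energies that now come, unless something else is named, an energy here is an electronic energy at ωB97M-V/def2-TZVP on geometries from B3LYP-D3(BJ)/def2-SVP in the gas phase and a barrier is counted from the separated molecules. Turning to the barrier, from the cyano member to the bromo member the barrier in electronic energy above the separated molecules at ωB97M-V/def2-TZVP//B3LYP-D3(BJ)/def2-SVP in the gas phase goes down by 3.1 kcal/mol, from 13.6 kcal/mol to 10.5 kcal/mol. The method used for the geometries gives its own pair of barriers: the barrier in electronic energy above the separated molecules at B3LYP-D3(BJ)/def2-SVP in the gas phase for the cyano member, 11.6 kcal/mol, is higher than that for the bromo member, 7.4 kcal/mol.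

Next come the transition states, and by bond order is meant the Wiberg bond order in the IAO basis, at B3LYP-D3(BJ)/def2-SVP. The transition state is early in both members, and the mean share of their change in bond order that the two forming bonds have made at the transition state of the cyano member, 22%, and that at the transition state of the bromo member, 21%, are about the same. The varied group stands on C7. The bond to ask about next is C7-N1, the new bond on that very atom. C7-N1 at the transition state of the bromo member, 2.06 Å, is longer than that bond at the transition state of the cyano member, 1.99 Å. Then comes O6-C5, the new bond at the opposite end of the chain: O6-C5 at the transition state of the bromo member, 2.24 Å, is shorter than that bond at the transition state of the cyano member, 2.29 Å. How evenly do the two new bonds change in each member? The synchronicity at the transition state of the bromo member, 0.84, is larger than that at the transition state of the cyano member, 0.74. Where does each member's step end, once the ring has closed and the molecules have relaxed? The reaction energy in electronic energy between the separate, relaxed molecules of the two sides at ωB97M-V/def2-TZVP//B3LYP-D3(BJ)/def2-SVP in the gas phase for the cyano member, -58.5 kcal/mol, is higher than that for the bromo member, -64.9 kcal/mol.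

And does the barrier go with the C7-N1 distance at the transition state? In this pair the lower barrier in electronic energy above the separated molecules at ωB97M-V/def2-TZVP//B3LYP-D3(BJ)/def2-SVP in the gas phase goes with the longer C7-N1 distance at the transition state.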